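A: Take the step as drawn: `c1(C(=O)OCC)cn[nH]c1/N=[N+:5](/[O-:7])c1cc(ccc1[O-])[N+](=O)[O-].C[CH2:2][Br:8]>>CCOC(=O)c1c(/N=[N+:5](/[O:7][CH2:2]C)c2c([O-])ccc(c2)[N+]([O-])=O)[nH]nc1.[Br-:8]`. In the substrate, O7 carries a negative charge and sits on N5, which bears a positive charge, the aryl ring and a double bond to a nitrogen on the pyrazole ring. That aryl ring has a negatively charged oxygen on the carbon next to the one bonded to N5, plus a nitro group. In the bromoethane, C2 carries a methyl group and Br8.

B: And across the arrow?

A: O7-C2 forms, C2-Br8 breaks, and Br8 appears as bromide. In kind, the step is a substitution of halide by an anion.

B: Then how large is the barrier? Does its number depend on the kind of energy, and on the zero of the count?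

A: Take the plain case: energies are gas-phase electronic energy, counted from the separate molecules, except where stated. The neural network potential OrbMol v2 gave both energies and geometries. This step shows a 19.9 kcal/mol barrier above the separate molecules, in electronic energy. The barrier rests on one initial conformer.

B: What comes beyond bare electronic energy?

A: In free energy (low modes after Grimme, 1 atm and 298 K), the barrier counted from the separated molecules is 12.9 kcal/mol higher than in electronic energy. The step then shows a 32.8 kcal/mol barrier above the isolated molecules, in free energy.

B: What is the treatment of low modes in that number?

A: That treatment places each vibration's entropy between that of a harmonic oscillator and that of a free rotor, and the softer the vibration, the closer to the rotor, while zero-point energy and enthalpy stay harmonic.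

B: Now the zero. What does the other choice of zero give?

A: The saddle point shows a 28.9 kcal/mol barrier above the complex of both partners, in electronic energy. The electronic barrier is 9.0 kcal/mol higher from the two partners' complex than from the separated molecules. The same saddle point also carries a 29.2 kcal/mol barrier above the two partners' complex, in free energy. The potential imitates ωB97M-V in def2-TZVPD.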